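Look at the two structures with me before any energy comes in. The diene `[CH2:4]=[CH:3][C:5](=[CH2:9])C#N` carries a cyano group on C5, the inner carbon that sits between C3 and the methylene end C9; its other methylene end is C4. The alkene `C/[CH:6]=[CH:7]/C#N` has a methyl group on C6 and a cyano group on C7. What has to happen? Two new bonds close, C4-C6 and C9-C7, and the product `C[C@@H:6]1[CH2:4][CH:3]=[C:5](C#N)[CH2:9][C@H:7]1C#N` is a cyclohexene. C4-C3, C5-C9 and C6-C7 each drop to a single bond, while C3-C5 rises to a double bond. At the saddle point the reacting atoms form a ring of six, and its shape is exo.

How high is the barrier, then? And is there only one number that deserves the name? You need a convention to begin with: what follows is electronic energy at ωB97M-V/def2-TZVP on geometries from B3LYP-D3(BJ)/def2-SVP in the gas phase wherever nothing else is named, with each barrier counted from the separated molecules. Under that convention the saddle point stands for a 20.1 kcal/mol barrier in electronic energy above the separated molecules at ωB97M-V/def2-TZVP//B3LYP-D3(BJ)/def2-SVP in the gas phase.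

Now change the kind of energy, one rung at a time. Zero-point energy is the vibrational energy that a molecule keeps even in its lowest vibrational state. With it included you get a 22.0 kcal/mol barrier in electronic energy with zero-point energy above the separated molecules at ωB97M-V/def2-TZVP//B3LYP-D3(BJ)/def2-SVP in the gas phase. The next rung is a 21.1 kcal/mol barrier in enthalpy above the separated molecules at ωB97M-V/def2-TZVP//B3LYP-D3(BJ)/def2-SVP in the gas phase. What about free energy? Here the calculation gives a 35.1 kcal/mol barrier in free energy (harmonic, 1 atm) above the separated molecules at ωB97M-V/def2-TZVP//B3LYP-D3(BJ)/def2-SVP in the gas phase. Treat the low modes differently and you read a 35.6 kcal/mol barrier in free energy (low modes after Grimme, 1 atm) above the separated molecules at ωB97M-V/def2-TZVP//B3LYP-D3(BJ)/def2-SVP in the gas phase. Keep the harmonic treatment, change the standard state, and the same saddle point means a 33.2 kcal/mol barrier in free energy (harmonic, 1 M) above the separated molecules at ωB97M-V/def2-TZVP//B3LYP-D3(BJ)/def2-SVP in the gas phase.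

One thing is left: from where do you count? Move the starting point, and the computed climb is a 24.1 kcal/mol barrier in electronic energy above the complex of the two partners at ωB97M-V/def2-TZVP//B3LYP-D3(BJ)/def2-SVP in the gas phase. The free-energy counterpart is a 28.2 kcal/mol barrier in free energy (harmonic, 1 M) above the complex of the two partners at ωB97M-V/def2-TZVP//B3LYP-D3(BJ)/def2-SVP in the gas phase. How far apart do the two zeros lie at the level of the geometries? There, counted from the complex of the two partners the barrier in electronic energy at B3LYP-D3(BJ)/def2-SVP in the gas phase is 5.3 kcal/mol higher than counted from the separated molecules. One caution: in a basis of this size each partner borrows the other's basis functions once the two are close, which lowers the complex and the transition state by a few kcal/mol against the separated molecules (basis-set superposition).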